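`O[CH3:4].C[C:7](N)=[O:2]`

Which bonds around C4, C7, H4 and O2 have to be made and broken in `O[CH3:4].C[C:7](N)=[O:2]>>C[C:7](N)([OH:2])[CH2:4]O`? The bonds that change in this step: a carbon-carbon bond forms, a hydrogen-oxygen bond forms, a carbon-hydrogen bond breaks and a carbon-oxygen double bond becomes a single bond; the members of its class, steps that start from two molecules, drawn from a public data set and recomputed here, share this pattern. For the class it counts which bonds change and which of them share an atom, nothing else in the molecules; no member has more than 10 non-hydrogen atoms.

What are you looking at, then? One molecule is methanol, `[CH3:4]O`. Its carbon, C4, carries the hydroxyl group and three hydrogens, and one of those three is H4, the one hydrogen that takes part. The other molecule is acetamide, `C[C:7](N)=[O:2]`. Its carbonyl carbon, C7, carries a methyl group and an amino group, and its double bond runs to O2.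

Where does each change sit? Each of the two new bonds joins an atom of methanol to an atom of acetamide: C4-C7 forms between the two carbons, and H4-O2 forms between the methanol hydrogen and the carbonyl oxygen. Inside methanol, C4-H4 breaks. Inside acetamide, C7-O2 drops to a single bond. How many atoms make up the reacting ring at the saddle point? Four: C4, H4, O2 and C7.

And what is new in the product, `C[C:7](N)([OH:2])[CH2:4]O`? C7 now bears a hydroxymethyl group through C4 and a hydroxyl group through O2, beside its methyl and amino groups. O2 now bears the former H4, and C4 now bears C7 in the place of H4.

In this class two molecules meet at the saddle point; level, geometries and harmonic frequencies: B3LYP-D3(BJ)/def2-SVP; ideal gases, 298.15 K, 1 atm each; barriers count from the separated molecules. Three terms lead from the electronic barrier to the free energy of activation: zero-point energy, thermal enthalpy, and minus the temperature times the entropy, each as a change. A correction of +10.5 kcal/mol leads from this step's barrier of 73.7 kcal/mol in electronic energy to 84.2 kcal/mol in free energy. Two molecules become one unit at the saddle point, so free motion turns into vibration: the entropy term alone comes to +13.2 kcal/mol. +9.3 kcal/mol is the median correction over 86 of the class's steps, and +7.4 kcal/mol to +10.7 kcal/mol holds four in five of them; the step told here lies inside that range. A margin of 1.9 kcal/mol around the electronic barrier plus 9.3 kcal/mol took in at least four in five of these steps: keep it for a further step. 73.7 kcal/mol plus 9.3 kcal/mol makes 83.0 kcal/mol; computed: 84.2 kcal/mol; the gap, 1.2 kcal/mol, lies inside the margin.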